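On seeing the two structures, the forecaster thought of a three-atom unit adding across a terminal alkene to close a ring. We can put the drawing on the board ourselves: `CC[N+:2](=[CH2:3])[O-:6].N#CC[CH:4]=[CH2:1]>>CC[N:2]1[CH2:3][CH2:1][C@@H:4](CC#N)[O:6]1`. For the names we use from here on, partner A is `[CH2:3]=[N+:2]([O-:6])CC`, which bears N2, C3 and O6, and partner B is `[CH2:1]=[CH:4]CC#N`, which bears C1 and C4. As drawn, C3-C1 forms and O6-C4 forms, and the product is a saturated ring of five atoms that holds N2 and O6 side by side, with the cyanomethyl group on C4 and the ethyl group on N2.

Now the forecaster's line of thought, before we look at any number. The forecaster mistook C3 for the nucleophilic end of its partner, though in a nitrone like this one that end is the oxygen, and reasoned that C1 would be the most accessible end of the alkene. From this it expected the carbon-carbon contact to be the tighter of the two at the saddle point. The forecaster argued that the cyanomethyl group on C4 would make the approach of the oxygen the longer one. For the height of the climb, the forecaster reasoned that the alkene lacks strong polarisation and that the partners would have to give up the stabilisation of their complex, so it expected a climb of middling height. On the place of the saddle point along the path, the forecaster expected something midway, neither near the start nor near the end.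

Let us go through the geometry one contact at a time. The reacting atoms form a ring of five atoms at the endo saddle point, and the path has a single stage. The optimised saddle point has C3-C1 at 2.14 Å at the transition state. For that carbon-carbon distance, the forecast of 2.20 Å for C3-C1 was 0.06 Å too long, which counts as a hit. At the far end this contact settles as C3-C1 at 1.53 Å at the product end of the path. We turn to the oxygen side, where the same structure shows O6-C4 at 2.13 Å at the transition state. The forecast of 2.36 Å for O6-C4 was 0.23 Å too long. In the finished ring we find O6-C4 at 1.43 Å at the product end of the path.

Distances are one way of asking how far things have come; bond orders are another, and we need a convention for them: bond orders are Wiberg bond orders in the IAO basis and charges are IAO charges, at B3LYP-D3(BJ)/def2-SVP. In the calculation, C3-C1 stands at 43% of its change in bond order at the transition state, and O6-C4 stands at 36% of its change in bond order. Averaged over the pair, the two forming bonds have made 39% of their change in bond order on average. The other three bonds of the reacting ring are also worth a line on the board: the saddle point carries C3-N2 with a bond order of 1.36, C1-C4 with a bond order of 1.52 and N2-O6 with a bond order of 1.22. We also note a synchronicity of 0.91 at the transition state. As to where the saddle point sits on the path, the blind forecast that the transition state would be central does not hold: this is an early transition state.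

What remains is the energy, and before we write one down we fix our convention: barriers are counted from the complex of the two partners; unless something else is named they are given in electronic energy, in the gas phase, at ωB97M-V/def2-TZVP//B3LYP-D3(BJ)/def2-SVP. We begin with what each partner pays to reach its shape at the saddle point, and here the electronic distortion energy of partner B at B3LYP-D3(BJ)/def2-SVP in the gas phase, 9.5 kcal/mol, is smaller than that of partner A, 16.6 kcal/mol. Against that cost the calculation sets an electronic interaction energy of -20.4 kcal/mol between the two distorted partners at the transition state at B3LYP-D3(BJ)/def2-SVP in the gas phase. The far end of the path is marked by a -28.2 kcal/mol reaction energy in electronic energy between the minima at the two ends of the path at ωB97M-V/def2-TZVP//B3LYP-D3(BJ)/def2-SVP in the gas phase. How does the climb depend on the functional? We can write the whole row across the board: with the saddle point and the minima on both sides kept as optimised at B3LYP-D3(BJ)/def2-SVP, the barrier in electronic energy above the complex of the two partners in the gas phase comes to 15.2 kcal/mol at B3LYP-D3(BJ)/def2-SVP, 16.5 kcal/mol at B3LYP/6-31G(d), 15.4 kcal/mol at PBE0-D3(BJ)/def2-TZVP, 19.0 kcal/mol at ωB97X-D/6-311+G(d,p) and 18.8 kcal/mol at ωB97M-V/def2-TZVP. The entry we care about for the comparison stands at the end of that row, and the blind forecast of 16.5 kcal/mol for the barrier in electronic energy above the complex of the two partners at ωB97M-V/def2-TZVP//B3LYP-D3(BJ)/def2-SVP in the gas phase was 2.3 kcal/mol too low.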